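The case begins with what the drawing of `C[C:5]1=[C:2](N)C[O:7][C:3]1=O` shows. The reactant is a five-membered ring that holds one oxygen, O7. On one side O7 is bonded to the carbonyl carbon C3, on the other to an unlabelled methylene group. That methylene group is in turn bonded to C2, which carries the amino group. C2 is joined by a double bond to C5, the carbon that bears the methyl group, and C5 is joined to C3, which closes the ring. In the product `C[C:5](=[C:3]=O)[C@@:2]1(N)C[O:7]1` the five-membered ring is gone. O7, the methylene carbon and C2 make up a three-membered ring, with the amino group still on C2, and C5 now stands outside that ring with its methyl group and a cumulated pair of double bonds running through C3 to the carbonyl oxygen.

Four bond changes link the two drawings. C2-O7 forms. C3-O7 breaks. C2-C5 drops to a single bond, and C3-C5 rises to a double bond. The reacting atoms C2, C5, C3 and O7 make a ring of four at the transition state, so O7 passes from one end of a three-carbon unit to the other.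

Three matters are open. Do the two bonds to O7 change in step or in sequence? Where on the path does the transition state lie? How high is the climb?

Two conventions come in at this stage. For every statement on bonding, the bond orders are of Wiberg's kind, in the IAO basis. For energies, what follows is electronic energy at B3LYP-D3(BJ)/def2-SVP in the gas phase wherever nothing else is named, with each barrier counted from the minimum at the reactant end of the path.

The place to look at the reactant end of the path is O7 and its two carbon neighbours, C3 on the bonded side and C2 across the ring. The calculation gives that 1% into the stretch of the path in which the bonds change, the electronic energy at B3LYP-D3(BJ)/def2-SVP in the gas phase stands at 25.0 kcal/mol above the minimum at the reactant end of the path; C2-O7 is 2.22 Å long (bond order 0.03), C3-O7 is 1.50 Å long (0.87).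

The next thing to look at is the same pair of contacts nearer the product end, where the question is which carbon holds O7. There the calculation gives that 76% into that stretch the energy stands at 63.7 kcal/mol; C2-O7 is 1.75 Å long (bond order 0.56), C3-O7 is 2.28 Å long (0.13).

On the sequence of the two events at O7, the calculation gives that along the path C2-O7 lags behind C3-O7. The position of each change on the path is also available: C3-O7 reaches half of its change at 34% of the stretch of the path in which the bonds change, and C2-O7 reaches half of its change at 67% of that stretch.

As to the location of the saddle point, the calculation gives that the transition state comes at 66% of that stretch.

What remains is the height of the climb. The path's own summit corresponds in the calculation to a barrier of 64.8 kcal/mol in electronic energy above the minimum at the reactant end of the path at B3LYP-D3(BJ)/def2-SVP in the gas phase. A single-point evaluation on the same geometries gives a barrier of 65.8 kcal/mol in electronic energy above the minimum at the reactant end of the path at ωB97M-V/def2-TZVP//B3LYP-D3(BJ)/def2-SVP in the gas phase.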